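`O=c1o[cH:3][cH:8][cH:6][cH:4]1.c1csc([C:1]#[CH:9])c1>>O=C1O[C@@H:3]2[CH:8]=[CH:6][C@H:4]1[C:1](c1cccs1)=[CH:9]2`

`O=c1o[cH:3][cH:8][cH:6][cH:4]1.[CH:1]#[CH:9]>>O=C1O[C@H:3]2[CH:8]=[CH:6][C@@H:4]1[CH:1]=[CH:9]2`

The two reactions shown share their class: either one, taken from left to right as drawn, is a Diels-Alder reaction of a 2-pyrone with an alkyne.

One group is changed between the two structures: C1 of the alkyne bears a 2-thienyl ring in the 2-thienyl member and a hydrogen atom in the hydrogen member. The left-hand side of each reaction holds two molecules: the pyrone, whose ring carbons C3, C8, C6 and C4 stand in that order from the ring oxygen to the carbonyl carbon, and the alkyne C1-C9. The right-hand side of each holds one molecule, a bicyclic lactone. It has two bonds that the left-hand side lacks, C4-C1 and C3-C9, and these are the same in both members. C8-C3 and C4-C6 drop to single bonds, C6-C8 rises to a double bond, and C1-C9, a triple bond on the left-hand side, is a double bond on the right-hand side. The changed group sits directly on C1, an atom whose bonds change, on each side. On the left-hand side C1 is bonded to the group and to C9; on the right-hand side it is bonded to the group, to C9 and to C4. In the 2-thienyl member the group is attached through the ring carbon next to sulfur.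

The structures of reactants and products were optimised once, at B3LYP-D3(BJ)/def2-SVP, and their harmonic frequencies come from that level too; both reaction energies are defined alike: the difference between the separate, relaxed molecules of the two sides, with the left-hand side subtracted; which member has the lower, that is the more negative, reaction energy is said only for differences above 1.0 kcal/mol; the four reaction energies are computed at B3LYP-D3(BJ)/def2-SVP for the gas phase; each free energy is that of ideal gases at 1 atm and 298.15 K; where two molecules become one, the free motion of two is traded for vibration in one, and the entropy so lost puts the reaction energy in free energy above the electronic one.

For the reaction energy in electronic energy the calculation returns -37.4 kcal/mol for the 2-thienyl member and -37.4 kcal/mol for the hydrogen member, one and the same value to the tenth: no lower member is named.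

In free energy the reaction energy of the 2-thienyl member is -19.8 kcal/mol and that of the hydrogen member -21.4 kcal/mol; the hydrogen member's reaction energy is the lower of the two, by 1.6 kcal/mol.

Run the hydrogen member's reaction forwards and the 2-thienyl member's backwards, on paper: the energy of that exchange is the hydrogen member's reaction energy less the 2-thienyl member's.

The step from electronic energy to free energy changes the reaction energy of the 2-thienyl member by +17.6 kcal/mol and that of the hydrogen member by +16.0 kcal/mol; with its sign, the difference is 0.0 kcal/mol before and -1.6 kcal/mol after the change, 1.6 kcal/mol apart.

The count for this class covers 533 pairs built from 315 reactions: the median sizes are 17.9 kcal/mol for the shift of a reaction energy and 0.6 kcal/mol for the change of a difference; in eight pairs out of ten the change stays at 1.9 kcal/mol or less; a lower member is named in electronic energy in 414 pairs; in free energy that member stays lower in 359, gives way in 2, and the call is too close in 53; this pair is one of the pairs counted for the class.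

If a pair is a new one of this class, the difference in free energy can be put equal to the one in electronic energy, a rule that is off by 1.9 kcal/mol or less eight times out of ten; of the 414 ranked pairs the ranking survives in 359; single reaction energies are shifted at least twice as much, 17.9 kcal/mol against 0.6 kcal/mol in the median; whether the harmonic treatment is right in itself, these counts do not say.

For this pair the rule is off by 1.6 kcal/mol, a miss within the 1.9 kcal/mol that covers eight pairs in ten; the call is too close in electronic energy; in free energy the lower reaction energy belongs to the hydrogen member.

How often such an estimate holds was counted on some computed cases of the class; for further cases it may hold less often.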